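Look at the two molecules as drawn: allylamine carries an aminomethyl group on one end of its carbon-carbon double bond, and ethanol carries a hydroxyl group on the methylene carbon next to its methyl group: `NC[CH:6]=[CH2:4].[OH:9][CH2:5][CH3:1]>>[O:9]=[CH2:5].NC[CH:6]([CH3:4])[CH3:1]`. Its class: steps of two public data sets, computed anew, in which bonds between the same elements form, break and change their order in the same pattern.

What do you have at the reacting atoms? In allylamine, C6 is the inner alkene carbon: it bears one hydrogen and the aminomethyl group, and it is double-bonded to C4. C4 is the terminal methylene carbon, with two hydrogens. The amino nitrogen sits on the carbon attached to C6, and none of its bonds changes. In ethanol, O9 bears H9 and is bonded to C5; C5 bears two hydrogens and is bonded to C1, the methyl carbon with its three hydrogens.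

Which bonds change? On the ethanol side, O9-H9 breaks and C5-C1 breaks. Allylamine takes up both of the freed atoms across its double bond: H9 goes to C4, so H9-C4 forms, and the methyl carbon C1 goes to C6, so C1-C6 forms. In the same step, C6-C4 drops to a single bond and C5-O9 rises to a double bond. At the saddle point the reacting atoms form a ring of six atoms, running C4, H9, O9, C5, C1, C6 and back to C4.

And what comes out? C5 and O9 make up formaldehyde, `[CH2:5]=[O:9]`. The other product is isobutylamine, `[CH3:4][CH:6]([CH3:1])CN`, where C6 now bears two methyl groups, C1 and C4, the latter with H9 as its new hydrogen.

Gas phase, electronic energies, barriers from the separated molecules; the geometries come from B3LYP-D3(BJ)/def2-SVP. 86.6 kcal/mol at M06-2X/def2-TZVP, 85.5 kcal/mol at ωB97M-V/def2-TZVP: this step's barrier moves by -1.1 kcal/mol between the two. Over 68 steps of the class, computed alike, that change has a median of -0.3 kcal/mol; its middle eight tenths run from -1.1 kcal/mol to +1.4 kcal/mol: this step lies at the lower edge of that span. A small median move, -0.3 kcal/mol: what counts on a next step of this class computed alike is the allowance, 1.7 kcal/mol around the barrier at M06-2X/def2-TZVP with the median added: it held in eight of ten or more of these steps. This step's own sum, 86.3 kcal/mol, misses its barrier at ωB97M-V/def2-TZVP by 0.8 kcal/mol: within the allowance; without the median added the miss is 1.1 kcal/mol; this step is one of the 68 steps counted.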